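`C/[CH:9]=[C:1](N)\[CH:2]=[CH:3]/O`

One bond has to be made: C3-C9 forms, joining the two ends of the carbon chain C9, C1, C2, C3. No bond is broken outright. In the drawn structures C1-C9 drops to a single bond, C1-C2 rises to a double bond, and C3-C2 drops to a single bond. The reactant `C/[CH:9]=[C:1](N)\[CH:2]=[CH:3]/O` is an open chain. C9 carries a methyl group, C1 an amino group and C3 a hydroxyl group, while C2 carries only hydrogen. The two double bonds of the chain are linked through the single bond C1-C2. The product `C[CH:9]1[CH:3](O)[CH:2]=[C:1]1N` is a ring of four carbon atoms, in which the one remaining double bond lies between the carbon with the amino group and its unsubstituted neighbour. The methyl and hydroxyl groups end up on adjacent saturated ring carbons, the two atoms joined by the new bond. At the saddle point the reacting atoms form a ring of four atoms, made up of the same carbons that build the ring of the product.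

Several things are open. How many stages does the path have? Where on it does the transition state lie, and how long is the contact between the chain ends there? How high is the climb? How does the molecule look once the summit is passed?

Two conventions are needed to read the path. For the energies, the level is B3LYP-D3(BJ)/def2-SVP in the gas phase and the energies are given in electronic energy, unless something else is named; a barrier is counted from the minimum at the reactant end of the path. For the bonding, the bond orders are of Wiberg's kind, in the IAO basis.

On the question of stages, the path runs in one stage. The whole rearrangement of the four bonds thus belongs to a single passage over a single saddle point, and what remains is to locate that saddle point. As for its place, the transition state lies at 47% of the stretch of the path in which the bonds change, and judged by how far the bond changes have come, the transition state is central.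

The thing to look at in the molecule at that place is the separation of the two chain ends, C3 and C9, and the bond order that has built up between them. The computed path shows that at 47% of the stretch of the path in which the bonds change the electronic energy at B3LYP-D3(BJ)/def2-SVP in the gas phase is 53.0 kcal/mol above the minimum at the reactant end of the path, with C3-C9 at 2.27 Å (bond order 0.49). The progress of the new bond can be asked about separately, and here C3-C9 reaches half of its change at 47% of the stretch of the path in which the bonds change.

This top of the profile is the barrier of the step. The calculation gives a barrier of 53.0 kcal/mol in electronic energy above the minimum at the reactant end of the path at B3LYP-D3(BJ)/def2-SVP in the gas phase. A single-point energy on the same geometries yields a barrier of 55.1 kcal/mol in electronic energy above the minimum at the reactant end of the path at ωB97M-V/def2-TZVP//B3LYP-D3(BJ)/def2-SVP in the gas phase.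

Beyond the summit the same two quantities remain the ones to watch: the distance across the closing ring and the bond order of the contact between the carbon with the methyl group and the carbon with the hydroxyl group. The energy relative to the open chain is the third item to read there. On the product side of the saddle point, at 73% of the stretch of the path in which the bonds change the electronic energy at B3LYP-D3(BJ)/def2-SVP in the gas phase is 43.6 kcal/mol above the minimum at the reactant end of the path, with C3-C9 at 2.02 Å (bond order 0.75).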